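`Fc1ccc([C:7]#[N+:3][O-:4])cc1.C[C:5](C=O)=[CH2:2]>>C[C@@:5]1(C=O)[C:7](c2ccc(F)cc2)=[N:3][O:4][CH2:2]1`

`Fc1ccc([C:7]#[N+:3][O-:4])cc1.C[C:5](C)=[CH2:2]>>C[C:5]1(C)[C:7](c2ccc(F)cc2)=[N:3][O:4][CH2:2]1`

As drawn, from left to right, either reaction is a 1,3-dipolar cycloaddition of a nitrile oxide to an alkene.

Both the formyl member and the methyl member start from the same dipole, a nitrile oxide whose carbon C7 carries a para-fluorophenyl ring; C7 is joined to N3, and N3 to O4, with a formal positive charge on N3 and a formal negative charge on O4. Both alkenes also share one frame: a terminal methylene carbon C2 doubly bonded to C5, with a methyl group on C5. In both reactions two bonds form, C7-C5 and O4-C2, so the three dipole atoms and the two alkene carbons close into a ring. C5-C2 drops to a single bond. C7-N3, drawn triple in the dipole, is drawn double in the product. No bond breaks as drawn. The one group that is changed is the second substituent on C5: a formyl group in the formyl member, whose alkene is methacrolein, and a second methyl group in the methyl member, whose alkene is isobutene. That group sits directly on a reacting atom, C5, which gains the bond to C7. Each product is a neutral isoxazoline, a ring of five atoms in the sequence C5, C7, N3, O4, C2, with the para-fluorophenyl ring on C7 and four carbons bonded to C5. The formyl member's product carries a methyl and a formyl group on C5, a stereocentre drawn as one enantiomer; the methyl member's product carries two methyl groups there.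

Which barrier is the lower is said only for gaps over 1.0 kcal/mol; a barrier means, for both members, the height above the separated molecules; each structure is optimised at B3LYP-D3(BJ)/def2-SVP, and the harmonic frequencies are computed on it at the same level; every barrier below is computed at B3LYP-D3(BJ)/def2-SVP in the gas phase; for the free energies every molecule counts as an ideal gas at 1 atm and 298.15 K; at the saddle point the two molecules move as one: of two molecules' translation and rotation only one molecule's is left, and the free energy counts that loss where the electronic energy does not.

The formyl member's barrier stands at 7.9 kcal/mol and the methyl member's at 13.2 kcal/mol in electronic energy, a gap of 5.3 kcal/mol with the formyl member as the lower.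

In free energy the barrier is 21.2 kcal/mol for the formyl member and 26.2 kcal/mol for the methyl member; the formyl member's is the lower by 5.0 kcal/mol.

From electronic energy to free energy the formyl member's barrier moves by +13.3 kcal/mol and the methyl member's by +13.0 kcal/mol; with its sign, as the methyl member's barrier less the formyl member's, the gap reads +5.3 kcal/mol and then +5.0 kcal/mol: a move of 0.3 kcal/mol.

Across 781 counted pairs of 884 reactions in this class, the same change of the kind of energy moves a barrier by 13.0 kcal/mol in the median and a pair's gap by 0.4 kcal/mol, sizes without sign; eight of ten gaps move by 0.8 kcal/mol or less; where the gap is called in electronic energy, in 445 pairs, the order holds in free energy in 367, turns in none and is too close to call in 78; this pair is among those counted.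

When a further pair of the class is taken up, the gap in electronic energy stands for the gap in free energy, give or take 0.8 kcal/mol in eight cases of ten; the barriers themselves move at least twice as far: 13.0 kcal/mol in the median against 0.4 kcal/mol; what is counted is how the change of the kind of energy carries through a pair, not the error of the harmonic treatment.

The gap of this pair moves by 0.3 kcal/mol, which lies within the 0.8 kcal/mol of eight in ten; the formyl member has the lower barrier in electronic energy and in free energy alike: the order holds.

How often such an estimate holds was counted on some computed cases of the class; for further cases it may hold less often.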